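`CC[C:8]#[N+:2][CH2-:4].C=[C:3]=[CH2:7]>>C=[C:3]1[CH2:4][N:2]=[C:8](CC)[CH2:7]1`

`O=[N+]([O-])c1ccc([C:8]#[N+:2][CH2-:4])cc1.C=[C:3]=[CH2:7]>>C=[C:3]1[CH2:4][N:2]=[C:8](c2ccc([N+](=O)[O-])cc2)[CH2:7]1`

One class holds both reactions shown: taken from left to right as drawn, either one is a 1,3-dipolar cycloaddition of a nitrile ylide to an alkene.

One group is swapped between these two drawings: the ethyl member has an ethyl group on C8, and the 4-nitrophenyl member has a 4-nitrophenyl group there. On the left-hand side of each reaction stand two separate molecules. One is the nitrile ylide, a chain of C4, N2 and C8, with a negative formal charge on the methylene carbon C4, a positive one on N2, and a triple bond from N2 to C8. The other, the same in both members, is a three-carbon molecule with two double bonds that meet at its central carbon C3; C7 is one of its ends. On the right-hand side stands one molecule built on a five-membered ring of one nitrogen and four carbons. Two bonds are new: C8-C7 and C4-C3. C7-C3 drops to a single bond. The triple bond of the ylide is a carbon-nitrogen double bond on the right, and the formal charges on C4 and N2 are gone. The changed group stands directly on C8, an atom whose bonds change, on both sides of each reaction. In the 4-nitrophenyl member the nitro group is on the benzene ring position opposite the attachment to C8.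

The same structures, those optimised at B3LYP-D3(BJ)/def2-SVP, are used at both levels; both reaction energies are defined alike: the difference between the separate, relaxed molecules of the two sides, with the left-hand side subtracted; only the level changes; the reaction energies stay electronic and in the gas phase; which member has the lower, that is the more negative, reaction energy is said only for differences above 1.0 kcal/mol.

The ethyl member's reaction energy at B3LYP-D3(BJ)/def2-SVP amounts to -82.6 kcal/mol, the 4-nitrophenyl member's to -83.3 kcal/mol; the two differ by 0.7 kcal/mol: too close to call.

The ethyl member has a reaction energy of -88.3 kcal/mol at ωB97M-V/def2-TZVP, the 4-nitrophenyl member one of -89.4 kcal/mol, so that the 4-nitrophenyl member lies 1.1 kcal/mol lower.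

Run the 4-nitrophenyl member's reaction forwards and the ethyl member's backwards, on paper: the energy of that exchange is the 4-nitrophenyl member's reaction energy less the ethyl member's.

The ethyl member's reaction energy shifts by -5.7 kcal/mol between B3LYP-D3(BJ)/def2-SVP and ωB97M-V/def2-TZVP; the 4-nitrophenyl member's shifts by -6.1 kcal/mol; the difference between the two changes by 0.4 kcal/mol, from -0.7 kcal/mol to -1.1 kcal/mol.

From 315 reactions of this class 328 pairs were formed and counted: 0.5 kcal/mol is the median size of a difference's change, 6.4 kcal/mol that of a reaction energy's shift; in eight pairs out of ten the change is 1.1 kcal/mol or less; for the 225 pairs that can be ranked at B3LYP-D3(BJ)/def2-SVP, the ranking at ωB97M-V/def2-TZVP is the same in 201, reversed in none and too close to call in 24; this pair was itself counted for the class.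

If a pair is a new one of this class, the difference at ωB97M-V/def2-TZVP can be put equal to the one at B3LYP-D3(BJ)/def2-SVP, a rule that is off by 1.1 kcal/mol or less eight times out of ten; in 201 of the 225 ranked pairs the lower member stays the same; a difference changes by 0.5 kcal/mol in the median, a reaction energy on its own shifts by 6.4 kcal/mol: at least twice as much; agreement between the two settings is counted; the accuracy of either level is a separate matter.

For this pair the rule is off by 0.4 kcal/mol, a miss within the 1.1 kcal/mol that covers eight pairs in ten; the call is too close at B3LYP-D3(BJ)/def2-SVP; at ωB97M-V/def2-TZVP the lower reaction energy belongs to the 4-nitrophenyl member.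

How often such an estimate holds was counted on some computed cases of the class; for further cases it may hold less often.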